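`Fc1c(F)c(F)c(/[CH:2]=[S+:8]/[O-:1])c(F)c1F.CS[CH:6]=[CH2:9]>>CS[C@H:6]1[C@H:2](c2c(F)c(F)c(F)c(F)c2F)[S:8][O:1][CH2:9]1`

`Clc1ccc(/[CH:2]=[S+:8]/[O-:1])cc1.CS[CH:6]=[CH2:9]>>CS[C@@H:6]1[C@@H:2](c2ccc(Cl)cc2)[S:8][O:1][CH2:9]1`

The two reactions drawn here belong to one class: read from left to right, each is a 1,3-dipolar cycloaddition of a sulfine (a thiocarbonyl oxide) to an alkene.

Both members share one alkene and one reacting skeleton. The alkene is methyl vinyl sulfide, in which C6 carries the methylthio group and C9 is the methylene end, joined to C6 by a double bond. The other partner in each member is a sulfine: C2 is double-bonded to S8, S8 is bonded to O1, and the drawing places a formal positive charge on S8 and a formal negative charge on O1. C2 also bears one hydrogen and one aryl ring. In the pentafluorophenyl member and the 4-chlorophenyl member alike, two bonds form: C2-C6 and O1-C9. C2-S8 drops to a single bond, and C6-C9 drops to a single bond. Neither drawing shows a bond breaking, and every atom of the two partners stays in the product. The one group that is changed is the aryl ring, and it sits directly on C2, an atom that gains a bond. In the pentafluorophenyl member, that ring carries fluorine at all five free positions. In the 4-chlorophenyl member, it carries one chlorine opposite the point of attachment and hydrogen at the other four. Each product is a saturated ring of five atoms, running C2, S8, O1, C9, C6, with C2 bearing the aryl ring and C6 the methylthio group.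

Both media are asked on one set of geometries, optimised in the gas phase; every barrier below is an electronic energy at B3LYP-D3(BJ)/def2-SVP; either member's barrier starts from the separated molecules; a gap is called only where it is larger than 1.0 kcal/mol. Each member's transition state is the exo one; the endo paths are not compared here. The pentafluorophenyl member's barrier stands at 11.0 kcal/mol and the 4-chlorophenyl member's at 8.4 kcal/mol in the gas phase; the gap is 2.6 kcal/mol, and the lower barrier is the 4-chlorophenyl member's. The pentafluorophenyl member comes to a barrier of 13.3 kcal/mol in a conductor-like polarizable continuum model of acetonitrile, the 4-chlorophenyl member to one of 11.6 kcal/mol: the 4-chlorophenyl member has the lower one, by 1.7 kcal/mol. The change from the gas phase to the conductor-like model of acetonitrile moves the pentafluorophenyl member's barrier by +2.3 kcal/mol and the 4-chlorophenyl member's by +3.2 kcal/mol; the 4-chlorophenyl member's barrier less the pentafluorophenyl member's makes a gap of -2.6 kcal/mol before the change and of -1.7 kcal/mol after, a move of 0.9 kcal/mol. With 436 pairs of 356 reactions of this class counted, a single barrier moves by a median of 2.2 kcal/mol, the gap of a pair by a median of 0.7 kcal/mol, signs left aside; eight of ten gaps keep within 1.1 kcal/mol; counted over the 297 pairs whose gap is called in the gas phase: the same order in the conductor-like model of acetonitrile in 252, the other order in none, too close to call in 45; the count holds this pair too. Where a further pair of the class comes in, what the gap is in the gas phase serves as the estimate in the conductor-like model of acetonitrile, and 1.1 kcal/mol is what eight of ten keep within; against a gap's 0.7 kcal/mol, a barrier's own median move is 2.2 kcal/mol: twice as much or more; none of these numbers says how accurate the continuum model is. For this pair the gap's move is 0.9 kcal/mol: within the 1.1 kcal/mol of eight in ten; and the order stands: the lower barrier is the 4-chlorophenyl member's in the gas phase and in the conductor-like model of acetonitrile.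

How often such an estimate holds was counted on some computed cases of the class; for further cases it may hold less often.

A basis as small as def2-SVP describes oxidised sulfur poorly. Outside that comparison, on the same geometries, the more reliable ωB97M-V/def2-TZVP gives gas-phase barriers of 22.6 kcal/mol for the pentafluorophenyl member and 19.6 kcal/mol for the 4-chlorophenyl member.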